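`N#CC[C@@H:6]1[CH:7]=[CH:4][CH2:8][N:9]=[N:3]1`

Both molecules are six-membered rings. Two nitrogens, N3 and N9, are joined by a double bond, and a carbon-carbon double bond links C7 and C4. In `N#CC[C@@H:6]1[CH:7]=[CH:4][CH2:8][N:9]=[N:3]1` the ring carbon C6, bonded to N3, bears a cyanomethyl group; in `C[C@H:6]1[CH:7]=[CH:4][CH2:8][N:9]=[N:3]1` the same carbon bears a methyl group. C8, bonded to N9, is a methylene in both. The nitrile of the cyanomethyl group stands one methylene away from C6.

The step as drawn is `N#CC[C@@H:6]1[CH:7]=[CH:4][CH2:8][N:9]=[N:3]1>>N#CC/[CH:6]=[CH:7]/[CH:4]=[CH2:8].[N:9]#[N:3]`. C6-N3 breaks, C8-N9 breaks and dinitrogen leaves. N3-N9 rises to a triple bond, C6-C7 and C4-C8 rise to double bonds, and C7-C4 drops to a single bond, which gives an open-chain diene. The varied group therefore sits directly on an atom that loses a bond.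

What should that group do to the barrier? The forecaster reasoned that the methylene would insulate the nitrile from the double bond growing at C6. It expected only a mild inductive pull on C6-N3 from the cyanomethyl group. The forecaster expected a small gap between the two barriers. It expected the cyanomethyl member to have the slightly lower barrier. The forecaster concluded that the two barriers would be about the same.

Energies are given in electronic energy at ωB97M-V/def2-TZVP//B3LYP-D3(BJ)/def2-SVP in the gas phase, unless something else is named, and a barrier is counted from the reactant at its lowest located minimum. Between the two members, the blind forecast that the two barriers would come out about the same does not hold: the barrier in electronic energy above the reactant at its lowest located minimum at ωB97M-V/def2-TZVP//B3LYP-D3(BJ)/def2-SVP in the gas phase for the methyl member, 11.8 kcal/mol, is lower than that for the cyanomethyl member, 12.9 kcal/mol. The blind forecast of 0.5 kcal/mol for the gap between the two barriers in electronic energy above the reactant at its lowest located minimum at ωB97M-V/def2-TZVP//B3LYP-D3(BJ)/def2-SVP in the gas phase came out 0.6 kcal/mol too small. Read from one member to the other in the calculation, the barrier in electronic energy above the reactant at its lowest located minimum at ωB97M-V/def2-TZVP//B3LYP-D3(BJ)/def2-SVP in the gas phase of the cyanomethyl member lies 1.1 kcal/mol above that of the methyl member.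

What do the two transition states look like? By bond order is meant the Wiberg bond order in the IAO basis, by charge the IAO charge, at B3LYP-D3(BJ)/def2-SVP.

The group stands on C6, and the bond to ask about is C6-N3, with C8-N9 beside it at the other end of the nitrogen pair. How long is each? C8-N9 at the transition state of the cyanomethyl member, 1.80 Å, is shorter than C6-N3, 1.86 Å. C8-N9 at the transition state of the methyl member, 1.80 Å, is shorter than C6-N3, 1.85 Å.

How far has each bond come within its own member? C6-N3 and C8-N9 are about equally far along at the transition state of the cyanomethyl member, and at the transition state of the methyl member, C6-N3 and C8-N9 are about equally far along.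

Where on the path do these structures lie? The transition state is early in both members.

What of the charges on the four atoms that lose a bond, set beside the distances? The two members are about the same in the C6-N3 distance, the C8-N9 distance, the charge on C6, the charge on C8, the charge on N9 and the charge on N3, all at the transition state.

Where does the step end? Each member arrives at its diene and dinitrogen, and the reaction energy in electronic energy between the separate, relaxed molecules of the two sides at ωB97M-V/def2-TZVP//B3LYP-D3(BJ)/def2-SVP in the gas phase for the methyl member, -37.0 kcal/mol, and that for the cyanomethyl member, -36.7 kcal/mol, are about the same.

One question remains: what barrier does each member show at the level of its geometry optimisation? The cyanomethyl member has a 9.4 kcal/mol barrier in electronic energy above the reactant at its lowest located minimum at B3LYP-D3(BJ)/def2-SVP in the gas phase for the cyanomethyl member. The methyl member comes to an 8.4 kcal/mol barrier in electronic energy above the reactant at its lowest located minimum at B3LYP-D3(BJ)/def2-SVP in the gas phase for the methyl member.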